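Both reactions join a substituted diene to the alkyne `C[C:2]#[C:1]C#N`, which carries a cyano group on C1 and a methyl group on C2. The trimethylsilyl case is drawn as `C[Si](C)(C)[C:6]([CH:3]=[CH2:5])=[CH2:7].C[C:2]#[C:1]C#N>>C[Si](C)(C)[C:6]1=[CH:3][CH2:5][C:1](C#N)=[C:2](C)[CH2:7]1`, starting from the diene `[CH2:5]=[CH:3][C:6](=[CH2:7])[Si](C)(C)C`. The ethyl case starts from the diene `[CH2:5]=[CH:3][C:6](=[CH2:7])CC` and is otherwise identical. The two methylene ends of the diene, C5 and C7, bond to the alkyne carbons: C5-C1 and C7-C2 form, and a six-membered ring closes. The group that varies stands on C6. That carbon forms no new bond, but it is bonded to C7, a reacting atom.

From these structures the forecaster reasoned that both groups would donate into the diene. Ethyl would donate only weakly, and the forecaster assumed that the carbon-silicon bonds of the trimethylsilyl group would mix with the diene pi system more effectively, which is probably mistaken, since a silyl group bonded directly to a diene is usually a poorer pi donor than an alkyl group. On the forecaster's assumption, that mixing should raise the occupied orbital of the diene and improve its overlap with the cyano-lowered empty orbital of the alkyne. Positive character at C6 was thought to trim this supposed silyl advantage. The forecaster reasoned that the trimethylsilyl group would push the diene toward the s-cis form that the reaction needs, and that this would lower the effective barrier. The forecaster concluded that the trimethylsilyl member would have the lower barrier, and it guessed the size of the gap.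

Energies are given in electronic energy at ωB97M-V/def2-TZVP//B3LYP-D3(BJ)/def2-SVP in the gas phase and a barrier is counted from the separated molecules, unless something else is named. The blind forecast that the trimethylsilyl member would have the lower barrier holds: the barrier in electronic energy above the separated molecules at ωB97M-V/def2-TZVP//B3LYP-D3(BJ)/def2-SVP in the gas phase for the trimethylsilyl member, 21.1 kcal/mol, is lower than that for the ethyl member, 22.4 kcal/mol. As to the size of the gap, the blind forecast of 1.5 kcal/mol for the gap by which the trimethylsilyl member would lie below the other, both barriers taken in electronic energy above the separated molecules at ωB97M-V/def2-TZVP//B3LYP-D3(BJ)/def2-SVP in the gas phase, came out 0.2 kcal/mol too large, which counts as a hit. In the calculation, the barrier in electronic energy above the separated molecules at ωB97M-V/def2-TZVP//B3LYP-D3(BJ)/def2-SVP in the gas phase of the trimethylsilyl member lies 1.3 kcal/mol below that of the ethyl member.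

The place to begin at each transition state is the atom beside the varied group. C7 is bonded to C6 and is the diene end of C7-C2. By bond order is meant the Wiberg bond order in the IAO basis, by charge the IAO charge, at B3LYP-D3(BJ)/def2-SVP. On that atom, the charge on C7 at the transition state of the trimethylsilyl member, -0.24 e, is more positive than that at the transition state of the ethyl member, -0.27 e. For the two forming bonds and the other reacting atoms, the two members are about the same in the mean share of their change in bond order that the two forming bonds have made, the charge on C5, the charge on C1, the charge on C2 and the synchronicity, all at the transition state. The transition state is early in both members. Where the step ends, with the six-membered ring closed, the reaction energy in electronic energy between the separate, relaxed molecules of the two sides at ωB97M-V/def2-TZVP//B3LYP-D3(BJ)/def2-SVP in the gas phase for the ethyl member, -65.5 kcal/mol, and that for the trimethylsilyl member, -66.3 kcal/mol, are about the same. The barriers can also be read at the level used for the geometries. The barrier in electronic energy above the separated molecules at B3LYP-D3(BJ)/def2-SVP in the gas phase for the ethyl member, 16.5 kcal/mol, is higher than that for the trimethylsilyl member, 15.4 kcal/mol.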